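The left-hand partner is `CC/[CH:5]=[N+:2](/C)[O-:1]`. C5 carries an ethyl group and one hydrogen and is doubly bonded to N2. N2 carries a methyl group and O1, with the formal positive charge on N2 and the formal negative charge on O1. The second partner is `C[C:6](CC#N)=[CH2:7]`. C6 carries a methyl group and a methylene group that bears the cyano group, and C7, at the other end of the double bond, is a methylene end with two hydrogens and no other group. The drawn product is `CC[C@@H:5]1[N:2](C)[O:1][CH2:7][C@@:6]1(C)CC#N`.

As drawn, from left to right, this step is a 1,3-dipolar cycloaddition of a nitrone to an alkene.

Reading the two sides against each other, two bonds form: C5-C6 and O1-C7. C5-N2 drops to a single bond, and C6-C7 drops to a single bond. In the product a ring of five atoms runs from C5 to N2, O1, C7 and C6 and back to C5. The ethyl group stays on C5 and the methyl group stays on N2. C6 keeps both of its groups, so it ends up with four carbon neighbours. The cyano group is drawn alike on both sides, and both formal charges are gone from the drawing of the product. The transition state on this path is exo, with the methyl group on C6 as the reference. What the drawings leave open is the energy and the order of events along the path.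

Unless something else is named, barriers are counted from the complex of the two partners and given in electronic energy, in the gas phase, at B3LYP-D3(BJ)/def2-SVP. Bond orders are Wiberg bond orders in the IAO basis. Take the pairs C5 with C6 and O1 with C7: 3% of the way along the stretch of the path in which the bonds change, the electronic energy at B3LYP-D3(BJ)/def2-SVP in the gas phase lies 8.4 kcal/mol above the complex of the two partners; C5-C6 measures 2.76 Å (bond order 0.05), O1-C7 measures 2.50 Å (0.07).

How high is the transition state? The calculation gives a barrier of 21.2 kcal/mol at B3LYP-D3(BJ)/def2-SVP in the gas phase, in electronic energy, above the complex of the two partners. Right beside it stands a barrier of 24.8 kcal/mol at ωB97M-V/def2-TZVP//B3LYP-D3(BJ)/def2-SVP in the gas phase, in electronic energy, above the complex of the two partners.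

Where does the transition state lie along the stretch? 51% of the stretch of the path in which the bonds change lies before the transition state.

How far have the two forming bonds come there? The two forming bonds have made 42% of their change in bond order at the transition state, on average: by that measure (under 40% early, over 60% late) it is central; where it lies on the way, in per cent of the stretch, is another measure.

Which of the two new bonds has come further at that saddle point? O1-C7 and C5-C6 are about equally far along at the transition state. Look again at C5 with C6 and O1 with C7: 51% of the way along the stretch of the path in which the bonds change, the electronic energy at B3LYP-D3(BJ)/def2-SVP in the gas phase lies 21.2 kcal/mol above the complex of the two partners; C5-C6 measures 2.20 Å (bond order 0.40), O1-C7 measures 2.03 Å (0.42). From the point at 51% of that stretch the energy has 37.8 kcal/mol yet to fall to the minimum at the product end of the path. The step has a reaction energy of -16.6 kcal/mol at B3LYP-D3(BJ)/def2-SVP in the gas phase, in electronic energy, between the minima at the two ends of the path.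

Do C5-C6 and O1-C7 change together or one after the other? Along the path C5-C6 and O1-C7 change together. Along the path the bonds change in one stage.

And where along the stretch is each new bond half changed? C5-C6 is half changed at 56% of the stretch of the path in which the bonds change, and O1-C7 is half changed at 57% of that stretch.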